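`COC[C:9](=[O:1])[C:4](C)(C)[B:8](OC)OC`

How does the boron in this ketone get from carbon to oxygen, and how high is the climb on the way?

Start with what sits where. C9 is the carbonyl carbon: it carries O1 by a double bond, a methoxymethyl group on one side and C4 on the other. C4 bears two methyl groups and the boron B8, and B8 in turn bears two methoxy groups. Here is the step as drawn: `COC[C:9](=[O:1])[C:4](C)(C)[B:8](OC)OC>>COC[C:9]([O:1][B:8](OC)OC)=[C:4](C)C`. B8-O1 forms and B8-C4 breaks. In the same step C4-C9 rises to a double bond and C9-O1 drops to a single bond.

As drawn, from left to right, this step is a 1,3-shift of boron from carbon to oxygen in an alpha-boryl ketone.

The forecaster reasoned that the vacant orbital on B8 would reach for the lone pair on O1. The forecaster expected that donation to begin before B8-C4 had to give way. B8-O1 should then form earlier along the path, with the B8-C4 cleavage lagging behind it. The forecaster pictured both changes within a single concerted event around one saddle point. The two methoxy groups on B8 should blunt its Lewis acidity and push the barrier up. The forecaster argued that a favourable migration would balance this. The forecaster expected that balance to fix the barrier. It expected a transition state near the middle of the path.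

Now to the calculation. For what follows, energies are given in electronic energy at B3LYP-D3(BJ)/def2-SVP in the gas phase, unless something else is named, and a barrier is counted from the minimum at the reactant end of the path. In the same way, the bond orders are of Wiberg's kind, in the IAO basis.

To begin, look at the contacts of B8 with O1 and C4: at 1% of the stretch of the path in which the bonds change the electronic energy at B3LYP-D3(BJ)/def2-SVP in the gas phase is 7.5 kcal/mol above the minimum at the reactant end of the path, with B8-O1 at 2.36 Å (bond order 0.08), B8-C4 at 1.62 Å (0.85).

Where does the transition state lie? The transition state comes at 34% of the stretch of the path in which the bonds change. For its height, the calculation gives a barrier of 21.5 kcal/mol in electronic energy above the minimum at the reactant end of the path at ωB97M-V/def2-TZVP//B3LYP-D3(BJ)/def2-SVP in the gas phase. The climb on the path itself comes out as a barrier of 22.7 kcal/mol in electronic energy above the minimum at the reactant end of the path at B3LYP-D3(BJ)/def2-SVP in the gas phase. The blind forecast of 22.0 kcal/mol for the barrier in electronic energy above the minimum at the reactant end of the path at B3LYP-D3(BJ)/def2-SVP in the gas phase lies 0.7 kcal/mol under the calculated value and counts as a hit.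

How far have B8-O1 and B8-C4 moved at that saddle point? The blind forecast that the transition state would be central holds: the two forming and breaking bonds have made 49% of their change in bond order at the transition state, on average: by that measure (under 40% early, over 60% late) it is central; where it lies on the way, in per cent of the stretch, is another measure.

And do these two bonds change together or one after the other? B8-O1 reaches half of its change at 31% of the stretch of the path in which the bonds change, and B8-C4 reaches half of its change at 37% of that stretch. The blind forecast that B8-O1 would change before B8-C4 along the path has the numbers leaning in its favour: they put B8-O1 ahead, though not by enough on every measure for a firm call. As for the shape of the whole path, the forecast that the path would run in one stage holds: along the path the bonds change in one stage.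

Then come back to B8 and its contacts with O1 and C4: at 100% of the stretch of the path in which the bonds change the electronic energy at B3LYP-D3(BJ)/def2-SVP in the gas phase is 7.3 kcal/mol below the minimum at the reactant end of the path, with B8-O1 at 1.40 Å (bond order 0.98), B8-C4 at 2.75 Å (0.02). At 100% of that stretch the path is not yet at its end: the energy there lies 14.4 kcal/mol above the minimum at the product end of the path. The step has a reaction energy in electronic energy between the minima at the two ends of the path at B3LYP-D3(BJ)/def2-SVP in the gas phase that comes to -21.7 kcal/mol.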